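Look at the reaction on the board: `c12ccccc2nc(N)n1-c1ccc(OC)[c:2]c1OC[CH:6]=[CH2:5]>>c12n(c(nc1cccc2)N)-c1ccc([c:2]2[CH2:5][CH:6]COc21)OC`. What sits around the reacting atoms? C2 is the radical carbon of the benzene ring, and both of its ring neighbours carry oxygen: one bears the methoxy group, the other the allyloxy chain. The double bond of that chain joins C6 to C5, and C5 is the terminal methylene. An aminobenzimidazolyl group stands on the ring carbon next to the allyloxy carbon. Which bonds change? C5-C2 forms, and C5-C6 drops to a single bond. What happens here is an attack of an aryl radical on an allyl group that makes a six-membered ring.

What would you expect from these structures? The forecaster expected an early transition state with a long forming bond, since aryl radicals should be very reactive and trading a pi bond for a sigma bond should release much energy. It reasoned that intermolecular additions of this type would have low barriers. The forecaster thought the short tether would make it hard to align the pi orbital with the radical lobe, and it expected that to raise the barrier. The forecaster reasoned that the ring constraint would make the forming bond slightly shorter than in an open addition.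

So how long are the two bonds at the transition state? The computed structure shows C5-C2 of length 2.33 Å in the transition state and C5-C6 at 1.34 Å in the transition state. The forecast of 2.30 Å for C5-C2 turned out 0.03 Å too short. For comparison, you have C5-C6 measuring 1.32 Å at the path's start.

How high is the climb? The origin of both geometries and energies is the neural network potential OrbMol v2. Barriers start from the starting minimum, as gas-phase electronic energy. The step faces a 6.0 kcal/mol barrier. The blind guess of 8.0 kcal/mol for the barrier came out 2.0 kcal/mol too high. The path was traced from one starting conformer.

And where does the step finish? The computation shows a reaction energy of -42.1 kcal/mol from start to end of the path. The new ring carries C5-C2 of length 1.51 Å at the path's product end and C5-C6 at 1.48 Å at the product end of the path. The potential mimics ωB97M-V/def2-TZVPD.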